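Begin with what the forecaster could see: the structures, the bonds that change, and the question asked. It could see none of the calculation's numbers. You start from the same place, so here is the reaction as drawn: `o1c(-c2ccccc2)c(CC)c(-c2[cH:9][cH:8][c:1](O)cc2)c1-c1ccc(O)cc1.[CH3:2]>>c1cccc(-c2oc(c(C3[CH:9][C@@H:8]([C:1](=CC=3)O)[CH3:2])c2CC)-c2ccc(O)cc2)c1`

In kind, the step is an addition of a small carbon radical to a carbon of a six-membered aromatic ring.

What can you read off the drawing? The new bond is C8-C2. C8 is a ring carbon bearing hydrogen, with C1 and C9 as its ring neighbours, and C1 bears the hydroxyl group. In the product C8 carries the methyl group, and C9-C8 and C8-C1 each drop to a single bond.

How would you reason from here? The forecaster reasoned that the new carbon-carbon bond would more than repay what the ring gives up, so the step should release energy. It concluded that the saddle point should come early, with a long forming bond. The forecaster judged the methyl radical to be small, nearly neutral and slightly nucleophilic. It expected the spin in the product to land on C9, on C1 and on the ring carbon para to C8. The forecaster argued that the lone pair of the hydroxyl group could give a small stabilization. It assumed that the furyl substituent would act only mildly, from a carbon that should carry no spin. It also expected the large substrate to attract the incoming methyl group slightly, which should lower the barrier by a small amount. The forecaster concluded that the barrier should sit a little below that for benzene. It expected C8-C2 in the transition structure to be typical of an early methyl addition.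

Now turn to the calculation. For everything below, barriers start from the separate molecules, as gas-phase electronic energy.

Behind both energies and geometries stands OrbMol v2, which is a neural network potential.

What is the barrier? The calculation shows a barrier of 8.3 kcal/mol. The barrier comes from a single initial conformer.

The blind forecast of 7.5 kcal/mol for the barrier came out 0.8 kcal/mol too low.

For the step as a whole, you have a -17.8 kcal/mol reaction energy, between the isolated, relaxed molecules of both sides.

What about the ring bonds around C8? Look at C9-C8 measuring 1.38 Å at the reactant end, with C8-C1 measuring 1.39 Å at the start of the path. Beside these stand C9-C8 measuring 1.41 Å at the saddle point and C8-C1 measuring 1.41 Å in the transition state. Then come C9-C8 measuring 1.50 Å at the path's product end, C8-C1 measuring 1.49 Å at the product end of the path and C8-C2 measuring 1.54 Å at the product end.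

And the new bond at the saddle point? The optimised structure has C8-C2 measuring 2.19 Å in the transition structure.

The guess of 2.30 Å for C8-C2 lay 0.11 Å too long. The potential was fitted to ωB97M-V with def2-TZVPD. To match DFT on similar steps, the energy of the separated reactants was raised by four tenths of a kcal/mol.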